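The question is which bonds this step makes and loses, and where the step stands in its class. The reaction as drawn, `C[C:1](C)=[S+:5][O-:8].FC(F)[C:7]1=[CH:2]CCC1>>C[C:1]1(C)[S:5][O:8][C@@:7]2(C(F)F)CCC[C@@H:2]12`, has two methyl groups on C1 of the sulfine and a difluoromethyl group on C7 of the alkene. The step drawn here, read from left to right, is a 1,3-dipolar cycloaddition of a sulfine (a thiocarbonyl oxide) to an alkene. The group on the reacting carbon of the ring sits under the dipole's middle atom, and the ring that holds the reacting double bond points away from that atom. Two molecules stand on the left. The sulfine is an open chain of three atoms: C1 is double-bonded to S5, which bears the formal positive charge, and S5 is bonded to O8, which bears the formal negative charge. The alkene is a five-membered carbocycle with its double bond between C7 and C2, and C2 carries one hydrogen. One molecule stands on the right, `C[C:1]1(C)[S:5][O:8][C@@:7]2(C(F)F)CCC[C@@H:2]12`. Two bonds are new: C1-C2 forms, and O8-C7 forms. C1-S5 drops to a single bond, and C2-C7 drops to a single bond. The new five-membered ring runs through C1, S5, O8, C7 and C2, and it shares the C2-C7 edge with the carbocycle. The formal charges are gone from S5 and O8. C7 is now bonded to oxygen and to three carbons, C2 to three carbons and a hydrogen, and the drawing gives each of them a defined configuration. All energies are electronic energies in the gas phase; each reaction energy is taken between the separate, relaxed molecules of the two sides; the geometries come from B3LYP-D3(BJ)/def2-SVP and stay the same at both levels. From B3LYP/def2-SVP to B3LYP-D3(BJ)/def2-SVP this step's reaction energy goes from -29.9 kcal/mol to -41.4 kcal/mol; that is a shift of -11.5 kcal/mol. Over 512 counted steps of this class, the same change of level shifts the reaction energy by -9.6 kcal/mol in the median, by -11.6 kcal/mol to -7.4 kcal/mol in eight of ten; this step, not one of those counted, lies inside that span. With a further step of this class in hand, take 9.6 kcal/mol off its reaction energy at B3LYP/def2-SVP to estimate the one at B3LYP-D3(BJ)/def2-SVP, allowing 2.2 kcal/mol (how far the span above reaches from its median); what the margin covers is the shift's spread among the counted steps, not the error of either level. For this step the rule yields -29.9 kcal/mol less 9.6 kcal/mol, that is -39.5 kcal/mol, against -41.4 kcal/mol at B3LYP-D3(BJ)/def2-SVP; 1.9 kcal/mol apart, inside the margin. The def2-SVP basis is too small for the bonds of oxidised sulfur. For steps of this kind the more reliable ωB97M-V/def2-TZVP puts the reaction energy about 8 kcal/mol higher than B3LYP-D3(BJ)/def2-SVP does, which would make it about -33 kcal/mol for this step.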